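In `CO[C@@H]1[C@@H:3]2[CH2:1][CH2:8][C@H:9]12>>COC([CH:3]=[CH2:1])[CH:9]=[CH2:8]`, a methoxy group sits on the one ring carbon without a label, and that carbon is bonded to both C3 and C9. The steps of one class all share one pattern of changing bonds between the same elements; in this step two carbon-carbon bonds break and two carbon-carbon single bonds become double bonds; the members are steps that start from one molecule, taken from two public data sets and computed anew. The class takes in which changing bonds share an atom and leaves out all else in a structure; in size the members go up to 10 non-hydrogen atoms. The reactant is a fused bicycle of five ring carbons. C3 and C9 are bonded to each other and form the shared edge of two rings: a three-membered ring closed by the methoxy-bearing carbon, and a four-membered ring closed by C1 and C8. C3 and C9 each carry one hydrogen, while C1 and C8 are methylene carbons, with C1 bonded to C3 and C8 bonded to C9. The oxygen of the methoxy group is bonded to none of the four reacting atoms. In the step, the shared edge C9-C3 breaks and C8-C1 breaks, which opens both rings. C1-C3 rises to a double bond and C9-C8 rises to a double bond, giving an open chain with two vinyl groups on the methoxy-bearing carbon: C3 and C9 each now bear one hydrogen, and C1 and C8 are each a terminal methylene. At the saddle point the reacting atoms form a ring of four atoms. Barriers from the minimum at the reactant end of the path, in electronic energy, in the gas phase, on geometries optimised at B3LYP-D3(BJ)/def2-SVP. The barrier of this step: 80.8 kcal/mol at B3LYP/def2-SVP; 80.5 kcal/mol at B3LYP-D3(BJ)/def2-SVP; the move, -0.3 kcal/mol. The class's own record, 67 steps computed alike: a median move of -0.5 kcal/mol, eight of ten from -1.0 kcal/mol to -0.1 kcal/mol: this step lies inside that span. A small median move, -0.5 kcal/mol: the allowance is what to mind; the barrier at B3LYP-D3(BJ)/def2-SVP of a next step computed alike is estimated by its barrier at B3LYP/def2-SVP with the class's median added, give or take 0.5 kcal/mol: of the steps counted, eight of ten or more bear that out. For this step the sum of 80.8 kcal/mol and the median is 80.3 kcal/mol; the barrier at B3LYP-D3(BJ)/def2-SVP is 80.5 kcal/mol, 0.2 kcal/mol away, within the allowance; without the median the distance is 0.3 kcal/mol. This step is itself among the 67 steps counted.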